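Question: what is the barrier of the step below, and on what does the number depend?

The reaction as drawn is `C/[CH:2]=[CH:3]/[CH:4]=[O:9].CS[C:7](C)=[CH2:1]>>CS[C@@:7]1(C)[O:9][CH:4]=[CH:3][C@H:2](C)[CH2:1]1`. C2 bears a methyl group and is joined through C3 to the aldehyde carbon C4, which is double-bonded to O9. C7 bears a methyl group and a methylthio group, and its double bond runs to the methylene end C1. The new bonds are C2-C1 and O9-C7, so a six-membered ring closes with O9 in it. C3-C4 rises to a double bond, while C2-C3, C4-O9 and C1-C7 each drop to a single bond.

As drawn, from left to right, this step is a hetero-Diels-Alder reaction of a heterodiene with an alkene.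

The forecaster reasoned that the aldehyde would be poor in electrons and the sulfur-bearing alkene rich in them. It thought that C7 should carry positive charge best, with C1 as the nucleophilic end attacking C2. The forecaster expected the methyl group on C2 to make that carbon a little less electrophilic and the barrier higher. The forecaster judged sulfur a weaker donor than oxygen, and it expected only moderate activation. The forecaster reasoned that two pi bonds becoming two sigma bonds would release energy. The forecaster assumed that trading the conjugated enal for an enol ether would offset some of it.

For the numbers that follow, unless something else is named, an energy here is an electronic energy at ωB97M-V/def2-TZVP on geometries from B3LYP-D3(BJ)/def2-SVP in the gas phase and a barrier is counted from the separated molecules. This step's numbers are for its endo transition state. Endo and exo go by the alkene's methyl group here, and not by its thioether group. The calculation gives a barrier of 19.5 kcal/mol in electronic energy above the separated molecules at ωB97M-V/def2-TZVP//B3LYP-D3(BJ)/def2-SVP in the gas phase. The blind forecast of 24.0 kcal/mol for the barrier in electronic energy above the separated molecules at ωB97M-V/def2-TZVP//B3LYP-D3(BJ)/def2-SVP in the gas phase was 4.5 kcal/mol too high.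

The second starting point on offer yields a barrier of 23.7 kcal/mol in electronic energy above the complex of the two partners at ωB97M-V/def2-TZVP//B3LYP-D3(BJ)/def2-SVP in the gas phase. Counted from the complex of the two partners the barrier in electronic energy at B3LYP-D3(BJ)/def2-SVP in the gas phase is 8.2 kcal/mol higher than counted from the separated molecules. The depth of the complex is no sharp number here: in a double-zeta basis close partners borrow each other's basis functions, and that lowers both the complex and the transition state by a few kcal/mol against the separated molecules.

The method is the remaining setting to vary. Keeping the structures of the saddle point and of the minima on both sides as B3LYP-D3(BJ)/def2-SVP gave them, the barrier in electronic energy above the separated molecules in the gas phase is 11.6 kcal/mol at B3LYP-D3(BJ)/def2-SVP, 9.6 kcal/mol at PBE0-D3(BJ)/def2-SVP, 19.7 kcal/mol at ωB97X-D/def2-TZVP and 19.5 kcal/mol at ωB97M-V/def2-TZVP. With B3LYP-D3(BJ)/def2-SVP as the reference, PBE0-D3(BJ)/def2-SVP//B3LYP-D3(BJ)/def2-SVP gives a barrier, counted from the separated molecules, that is 2.0 kcal/mol lower, in electronic energy in the gas phase. Next, with B3LYP-D3(BJ)/def2-SVP as the reference, ωB97X-D/def2-TZVP//B3LYP-D3(BJ)/def2-SVP gives a barrier, counted from the separated molecules, that is 8.1 kcal/mol higher, in electronic energy in the gas phase.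

The last question is where the step leads. The path has a -26.6 kcal/mol reaction energy in electronic energy between the minima at the two ends of the path at ωB97M-V/def2-TZVP//B3LYP-D3(BJ)/def2-SVP in the gas phase. The same path also shows a -22.8 kcal/mol reaction energy in electronic energy between the minima at the two ends of the path at B3LYP-D3(BJ)/def2-SVP in the gas phase. The overall step has a -30.8 kcal/mol reaction energy in electronic energy between the separate, relaxed molecules of the two sides at ωB97M-V/def2-TZVP//B3LYP-D3(BJ)/def2-SVP in the gas phase. The blind forecast of -24.0 kcal/mol for the reaction energy in electronic energy between the separate, relaxed molecules of the two sides at ωB97M-V/def2-TZVP//B3LYP-D3(BJ)/def2-SVP in the gas phase was 6.8 kcal/mol too high.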